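The forecaster pictured one hydrogen on the move when it saw `CC(C)/[C:9]([CH3:4])=[CH:5]/[CH:7]=[O:1]>>CC(C)[C:9](=[CH2:4])/[CH:5]=[CH:7]\[OH:1]`. The step drawn here, read from left to right, is a [1,5] sigmatropic shift of hydrogen from a methyl group, cis to the carbonyl group, to the oxygen of an enone or enal, giving a dienol.

Read the drawing from the left. C9 carries the isopropyl group and the methyl carbon C4, and it is double-bonded to C5. C5 is joined to C7, and C7 is the carbonyl carbon with O1 on it. H4 starts on C4 and ends on O1, so the H4-C4 bond breaks and the H4-O1 bond forms. The double bonds shift along the chain as well: C4-C9 rises to a double bond, C9-C5 drops to a single bond, C5-C7 rises to a double bond and C7-O1 drops to a single bond.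

A chemist looking at that drawing wants to know what the exchange of bonds costs. The forecaster judged the product dienol to be less stable than the starting aldehyde. It reasoned that the strong carbon-oxygen double bond would be traded for a weaker carbon-carbon double bond plus a new bond from oxygen to its hydrogen. The forecaster expected the extended conjugation of the diene with the hydroxyl group to pay back part of that cost. The forecaster reasoned that the remaining cost would push the barrier somewhat above those of comparable hydrogen shifts in open-chain dienes. A step that costs energy overall should have its transition state on the product side, so the forecaster concluded that this one would be late. At that point the hydrogen should sit roughly midway between C4 and O1 but shifted toward oxygen. The forecaster expected H4-C4 to be stretched further from its starting value than H4-O1 from its final value.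

Now the calculation, starting with the energy. The level is ωB97M-V/def2-TZVP//B3LYP-D3(BJ)/def2-SVP in the gas phase, the energies are given in electronic energy and a barrier is counted from the reactant at its lowest located minimum, unless something else is named. The calculation puts the step at a reaction energy of 8.8 kcal/mol at ωB97M-V/def2-TZVP//B3LYP-D3(BJ)/def2-SVP in the gas phase, in electronic energy, between the reactant and the product, each at its lowest located minimum. To get across, the hydrogen has to clear a 29.5 kcal/mol barrier at ωB97M-V/def2-TZVP//B3LYP-D3(BJ)/def2-SVP in the gas phase, in electronic energy, above the reactant at its lowest located minimum. The blind forecast of 39.0 kcal/mol for the barrier in electronic energy above the reactant at its lowest located minimum at ωB97M-V/def2-TZVP//B3LYP-D3(BJ)/def2-SVP in the gas phase came out 9.5 kcal/mol too high.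

Next comes the structure at the top of the climb, read through its bonds. For these numbers, bond orders are Wiberg bond orders in the IAO basis and charges are IAO charges, at B3LYP-D3(BJ)/def2-SVP. The two bonds to the moving hydrogen stand at a bond order of 0.43 for H4-O1 at the transition state and a bond order of 0.43 for H4-C4. Along the carbon chain the structure has a bond order of 1.38 for C4-C9, a bond order of 1.36 for C9-C5 and a bond order of 1.41 for C5-C7. At the carbonyl end sits a bond order of 1.43 for C7-O1.

How far have the two bonds to the hydrogen come? H4-O1 has covered 52% of the way to its product bond order, and H4-C4 has covered 56% of the way to its product bond order. The two forming and breaking bonds have made 54% of their change in bond order on average. The blind forecast that the transition state would be late does not hold: this is a central transition state. At the transition state, H4-C4 and H4-O1 are about equally far along, and the calculation gives a synchronicity of 0.96 at the transition state. Along the path the bonds change in one stage.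

The charges offer another view of the moving atom. The path opens with 0.16 e on H4 at the reactant end of the path and reaches 0.27 e on H4 at the transition state. The carbon it leaves has the pair -0.40 e on C4 at the reactant end of the path and -0.46 e on C4 at the transition state. The oxygen it heads for has the pair -0.41 e on O1 at the reactant end of the path and -0.42 e on O1 at the transition state.

What does the motion across the top look like? The saddle point carries a single imaginary frequency of 1756i cm-1. In that mode, H4-O1 makes up 53% of the stretching of the two forming and breaking bonds in the imaginary mode, and H4-C4 makes up 47% of the stretching of the two forming and breaking bonds in the imaginary mode.

That leaves the two distances a chemist would sketch on the drawing, taken one side at a time. On the carbon side, the path opens with H4-C4 measuring 1.10 Å at the reactant end of the path. Then comes H4-C4 measuring 1.40 Å at the transition state. The forecast of 1.42 Å for H4-C4 came out 0.02 Å too long, which counts as a hit.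

On the oxygen side, the path ends with H4-O1 measuring 0.97 Å at the product end of the path. The saddle point itself has H4-O1 measuring 1.24 Å at the transition state. The forecast of 1.28 Å for H4-O1 came out 0.04 Å too long, which counts as a hit.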